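What sits on the reacting atoms? Read it off the reaction as drawn: `O=[C:3]([CH:8]=[N+:9]=[N-:6])[CH2:4]Cc1cc(F)cc(F)c1>>[N:6]#[N:9].O=[C:3]=[CH:8][CH2:4]Cc1cc(F)cc(F)c1`. Start at C3, the carbonyl carbon. It holds its oxygen by a double bond and has two carbon neighbours, C8 on one side and C4 on the other. C8 carries one hydrogen and the diazo group, joined through N9. As drawn, N9 bears the formal plus charge and the terminal N6 bears the formal minus charge. C4 is a methylene carbon with two hydrogens. Its other neighbour is a second methylene carbon, unlabelled, and that carbon is attached to a six-membered benzene ring. The ring has two fluorine atoms, each meta to the chain. So C8 carries hydrogen, C4 carries hydrogen and the chain, and C3 carries oxygen.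

The step drawn here, read from left to right, is a Wolff rearrangement.

What has to change to get from left to right? Compare the two sides atom by atom. On the right you find two molecules: dinitrogen, `[N:6]#[N:9]`, and the ketene `O=[C:3]=[CH:8][CH2:4]Cc1cc(F)cc(F)c1`. Where do the nitrogen atoms go? C8-N9 breaks, and N9 leaves with N6 as one neutral molecule. The link N9-N6, a double bond on the left, is a triple bond on the right, and the formal charges on those two atoms are gone. Where does C4 go? C4-C3 breaks and the new bond C4-C8 forms, so the methylene carbon has moved from C3 across to the neighbouring C8, and it takes the chain and the fluorinated ring with it. That makes one bond that forms and two that break. And what of C3-C8? That single bond rises to a double bond. On the right, C3 has two double bonds, one to its oxygen and one to C8. C8 keeps its hydrogen and now has C4 as its neighbour. The atoms of the ring and the unlabelled methylene carbon keep the bonds they had. Both sides are neutral overall.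

How far a bond has come means the share that it has made of its change in Wiberg bond order between the path's two ends; energies are electronic, at B3LYP-D3(BJ)/def2-SVP, in the gas phase, counted from the minimum at the reactant end of the path. The step has a barrier of 43.6 kcal/mol and a reaction energy of -21.6 kcal/mol. The saddle point in numbers: C4-C8 2.22 Å (bond order 0.18), C4-C3 1.59 Å (bond order 0.80) and C8-N9 2.21 Å (bond order 0.21). There the three forming and breaking bonds have come 40% of their way on the mean; in its class, 90 steps computed alike, the median is 40% and eight of ten lie between 39% and 41%: this step lies at that median. Up to a reaction energy of -23.2 kcal/mol, their median, these steps make up the more downhill half, with saddle points at a median of 40%; the other half at 40%: in this class the two halves do not part clearly; this step is of the less downhill half. Beside two other classes computed alike, from the most downhill on, each with its median reaction energy and the median of how far the bonds have come at its saddle points: 410 steps of the kind a 1,3-dipolar cycloaddition of a nitrile sulfide to an alkene: -33.6 kcal/mol, 27%; this step's own class, 90 steps: -23.2 kcal/mol, 40%; 509 steps of the kind a Cope rearrangement: -2.0 kcal/mol, 49%. On the same geometries the more reliable ωB97M-V/def2-TZVP gives this step a barrier of 33.2 kcal/mol and a reaction energy of -31.9 kcal/mol. At ωB97M-V/def2-TZVP the median reaction energy for this step's class would be about -33 kcal/mol in place of -23.2 kcal/mol. At ωB97M-V/def2-TZVP the median reaction energy for the 1,3-dipolar cycloaddition of a nitrile sulfide to an alkene would be about -44 kcal/mol in place of -33.6 kcal/mol.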